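`C[CH2:3][OH:4].FC[CH:5]=[O:9]>>C[CH:3]=[O:4].FC[CH2:5][OH:9]`

`C[CH2:3][OH:4].C1COC(C[CH:5]=[O:9])O1>>C[CH:3]=[O:4].C1COC(C[CH2:5][OH:9])O1`

Taken from left to right as drawn, each of the two reactions is an uncatalysed transfer of two hydrogens from an alcohol to a carbonyl group.

Same in both: the fluoro member and the 1,3-dioxolan-2-yl member each have ethanol and an aldehyde on the left-hand side, and acetaldehyde and a primary alcohol on the right-hand side. Ethanol carries H3 on C3 and H4 on O4, and the aldehyde has C5 double-bonded to O9. The right-hand side has two bonds that the left-hand side lacks: H3-C5 and H4-O9. Two bonds are gone: H3-C3 and O4-H4. C3-O4 rises to a double bond, and C5-O9 drops to a single bond.

One group differs. In the fluoro member it is a fluorine atom. In the 1,3-dioxolan-2-yl member it is a five-membered ring with two oxygens, attached through the ring carbon between them. On the left-hand side the group sits on the methylene carbon bonded to C5 of the aldehyde. On the right-hand side it sits on that methylene carbon in the alcohol. On each side, that one methylene carbon lies between the group and C5.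

The level B3LYP-D3(BJ)/def2-SVP and electronic energy are common to the four reaction energies; lower means more negative or less positive, and a lower member is named only where the two differ by more than 1.0 kcal/mol; right-hand side less left-hand side, taken between the separate, relaxed molecules of the two sides: that is either member's reaction energy; the same structures, those optimised in the gas phase, are used in both media.

In the gas phase the reaction energy of the fluoro member is -5.4 kcal/mol and that of the 1,3-dioxolan-2-yl member -4.6 kcal/mol: a difference of 0.8 kcal/mol, too close to call.

Taken in a conductor-like polarizable continuum model of acetonitrile, the reaction energy is -5.5 kcal/mol in the fluoro member's case and -3.8 kcal/mol in the 1,3-dioxolan-2-yl member's: the fluoro member is lower in reaction energy by 1.7 kcal/mol.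

On paper, the 1,3-dioxolan-2-yl member's reaction forwards and the fluoro member's backwards add up to an exchange, whose energy is the 1,3-dioxolan-2-yl member's reaction energy less the fluoro member's.

On going from the gas phase to the conductor-like model of acetonitrile the reaction energy of the fluoro member shifts by -0.1 kcal/mol, the one of the 1,3-dioxolan-2-yl member by +0.8 kcal/mol; the difference was +0.8 kcal/mol and becomes +1.7 kcal/mol: a change of 0.9 kcal/mol.

For 242 counted pairs from 215 reactions of the class, 0.5 kcal/mol is the median size of a difference's change, 0.8 kcal/mol that of a reaction energy's shift; in eight pairs out of ten the change is 1.1 kcal/mol or less; of 153 pairs with a lower member in the gas phase, that member is still the lower in the conductor-like model of acetonitrile in 143, the other one in none, and the call is too close in 10; the pairs counted for the class include this pair.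

For a pair of the class that was not counted, the difference in the gas phase serves as the estimate in the conductor-like model of acetonitrile, to within 1.1 kcal/mol eight times out of ten; the ranking is kept in 143 of 153 ranked pairs; single reaction energies are shifted more, but less than twice as much: 0.8 kcal/mol against 0.5 kcal/mol in the median; agreement between the two settings is counted; the accuracy of the continuum model is a separate matter.

Held against that rule, this pair's difference changes by 0.9 kcal/mol, within the rule's 1.1 kcal/mol; the call is too close in the gas phase; in the conductor-like model of acetonitrile the lower reaction energy belongs to the fluoro member.

How often such an estimate holds was counted on some computed cases of the class; for further cases it may hold less often.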